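`C[CH:2]=[N+:8]=[N-:4].CN(c1ccccc1)[C:1]#[N:3]`

The ring to watch holds five atoms, C2, N8, N4, N3 and C1, and it exists only on the right-hand side of the reaction as drawn: `C[CH:2]=[N+:8]=[N-:4].CN(c1ccccc1)[C:1]#[N:3]>>CN(c1ccccc1)[C:1]1=[N:3][N:4]=[N:8][C@H:2]1C`. As drawn, from left to right, this step is a 1,3-dipolar cycloaddition of a diazo compound to a nitrile. Partner A is `C[CH:2]=[N+:8]=[N-:4]`, which bears C2, N4 and N8, and partner B is `CN([C:1]#[N:3])c1ccccc1`, which bears C1 and N3.

In partner A, C2 carries a methyl group and one hydrogen and is doubly bonded to N8, the middle nitrogen, while N4 is the terminal nitrogen. In partner B, C1 is triply bonded to N3 and singly bonded to an amino nitrogen that bears a methyl group and a phenyl ring. To reach the ring, two bonds have to form: C2-C1 and N4-N3. No bond is drawn as breaking; the C2-N8 double bond drops to a single bond, and the C1-N3 triple bond drops to a double bond.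

Several questions follow from this drawing. Does the path stop at an intermediate with only one of the new bonds in place? If it does not, do the two bonds grow at one pace? Which partner gives up electrons on the way? Where between the two ends does the saddle point lie, how high is it, and where does the step end?

On the matter of an intermediate, the path has a single stage. The optimised saddle point has lengths of 2.05 Å for C2-C1 and 2.34 Å for N4-N3 at the transition state. The structure has a single imaginary frequency of 415i cm-1; in that mode, C2-C1 makes up 77% of the stretching of the two forming bonds in the imaginary mode. The closed ring of the product has C2-C1 at 1.51 Å at the product end of the path and N4-N3 at 1.41 Å.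

Pace needs a measure, and here bond orders are Wiberg bond orders in the IAO basis and charges are IAO charges, at B3LYP-D3(BJ)/def2-SVP. The bond order of N4-N3 at the transition state, 0.25, is smaller than that of C2-C1, 0.41. C2-C1 has covered 41% of the way to its product bond order at the transition state, and N4-N3 has covered 23% of the way to its product bond order. Along the path N4-N3 lags behind C2-C1. The bonds drawn as multiple in the partners stand at a bond order of 1.19 for C2-N8 at the transition state, a bond order of 2.39 for C1-N3 and a bond order of 2.38 for N8-N4. On average the two forming bonds stand at 32% of their change in bond order, and the transition state is early.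

Now the flow of electrons between the partners. Partner A has given up 0.23 e of charge at the transition state, and partner B has taken up 0.23 e of charge at the transition state. At the terminal nitrogen the charge runs from -0.16 e on N4 at the reactant end of the path to 0.00 e on N4 at the transition state. At its new neighbour the charge runs from -0.30 e on N3 at the reactant end of the path to -0.37 e on N3 at the transition state.

That leaves the height of the climb and the end of the step. Unless something else is named, an energy here is an electronic energy at ωB97M-V/def2-TZVP on geometries from B3LYP-D3(BJ)/def2-SVP in the gas phase, and a barrier is counted from the complex of the two partners. In the calculation, keeping the structures of the saddle point and of the minima on both sides as B3LYP-D3(BJ)/def2-SVP gave them, the barrier in electronic energy above the complex of the two partners in the gas phase is 22.4 kcal/mol at B3LYP-D3(BJ)/def2-SVP, 23.6 kcal/mol at B3LYP-D3(BJ)/def2-TZVP, 23.7 kcal/mol at M06-2X/6-31G(d), 21.8 kcal/mol at PBE0-D3(BJ)/def2-TZVP and 24.3 kcal/mol at ωB97M-V/def2-TZVP. Two further settings bear on the climb. Going from the gas phase to the SMD (solvation model based on density) continuum model of toluene at B3LYP-D3(BJ)/def2-SVP, in electronic energy, raises the barrier, counted from the separated molecules, by 2.3 kcal/mol. Going from the gas phase to the SMD (solvation model based on density) continuum model of acetonitrile at B3LYP-D3(BJ)/def2-SVP, in electronic energy, raises the barrier, counted from the separated molecules, by 1.5 kcal/mol. Computed from end to end, the step comes out with a reaction energy of -22.1 kcal/mol in electronic energy between the minima at the two ends of the path at ωB97M-V/def2-TZVP//B3LYP-D3(BJ)/def2-SVP in the gas phase.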